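Bonds to make and break in `CC[C:5](=[O:1])/[C:6](Cl)=[C:3](/C)[O:8][Si:9](C)(C)C>>CC/[C:5]([O:1][Si:9](C)(C)C)=[C:6](\Cl)[C:3](C)=[O:8]`: O1-Si9 is made, O8-Si9 is broken.

The step drawn here, read from left to right, is a 1,5-shift of a silyl group between the two oxygens of a silyl enol ether of a 1,3-dicarbonyl compound.

The reactant is an open chain, with no ring as drawn. Its backbone runs O1, C5, C6, C3, O8, and Si9 is attached to O8 at the end of that run. C5 is a ketone carbon: it carries O1 as its double-bonded oxygen, an ethyl group and C6. C6 carries a chlorine atom and is double-bonded to C3. C3 carries a methyl group and O8, and O8 links C3 to Si9, which bears three methyl groups. The drawing puts C5 and O8 on the same side of the double bond between C6 and C3, with the chlorine atom and the methyl group of C3 on the other side.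

O1 starts with no bond to silicon, and O8 starts with one. The trimethylsilyl group changes oxygen in this step, and four other bonds change with it: C5-C6 rises to a double bond, C3-O8 rises to a double bond, O1-C5 drops to a single bond, and C6-C3 drops to a single bond. The bonds to the chlorine atom, to the ethyl group and to the methyl group of C3 stay as drawn, and so do the three methyl groups on Si9.

New in the product are the silyl ether link at O1 on C5, the double bond between C5 and C6, and a ketone carbonyl at C3, which now bears O8 as its double-bonded oxygen. C6 sits in the new double bond with its chlorine atom, and the drawing puts O1 and C3 on the same side of that bond.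

Barriers from the reactant at its lowest located minimum, in electronic energy, in the gas phase, on geometries optimised at B3LYP-D3(BJ)/def2-SVP.

This step's barrier reads 9.8 kcal/mol at B3LYP-D3(BJ)/def2-SVP and 10.9 kcal/mol at B3LYP-D3(BJ)/def2-TZVP, a move by +1.1 kcal/mol.

In its class, 49 steps computed alike, the same change comes to +0.8 kcal/mol in the median and to between +0.2 kcal/mol and +1.5 kcal/mol in eight of ten: this step lies inside that span.

The barrier at B3LYP-D3(BJ)/def2-SVP with the class's median added came within 0.7 kcal/mol of the barrier at B3LYP-D3(BJ)/def2-TZVP in eight of ten or more of these steps: allow for as much on a next step of the class.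

This step's own sum, 10.6 kcal/mol, misses its barrier at B3LYP-D3(BJ)/def2-TZVP by 0.3 kcal/mol: within the allowance.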